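`C[C:9]([CH3:2])=[C:1](C)[C:5](c1ccc(Cl)cc1)=[O:4]`

C5 bears the carbonyl oxygen O4 and a chlorophenyl ring. Next to it, C1 carries a methyl group and a double bond to C9. C9 holds a further methyl group and the methyl carbon C2, and H2 is one of the hydrogens on C2. The step is drawn as `C[C:9]([CH3:2])=[C:1](C)[C:5](c1ccc(Cl)cc1)=[O:4]>>C[C:9](=[CH2:2])/[C:1](C)=[C:5](/c1ccc(Cl)cc1)[OH:4]`.

The step drawn here, read from left to right, is a [1,5] sigmatropic shift of hydrogen from a methyl group, cis to the carbonyl group, to the oxygen of an enone or enal, giving a dienol.

As drawn, H2-O4 forms and H2-C2 breaks. C2-C9 rises to a double bond, and C1-C5 rises to a double bond. C9-C1 drops to a single bond, and C5-O4 drops to a single bond.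

What should such a step cost? The forecaster pictured H2 shared between C2 and O4 in a fairly flat ring. It reasoned that the methyl groups on C9 and C1 would hinder bringing C2 near O4. It expected the aryl ring on C5 to twist partly out of conjugation. The forecaster judged that a shift breaking a carbon-hydrogen bond would be costly.

On which side should the product lie? The forecaster expected an enol to lie above its ketone. It reasoned that a carbon-oxygen double bond would be exchanged for a carbon-carbon double bond and an oxygen-hydrogen bond. It expected the conjugated dienol to recover some stability through the aryl ring on its enol carbon. The forecaster thought that the terminal methylene at C2 would weigh against the product. The forecaster concluded that the product should lie above the reactant.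

How high is the climb itself? Unless something else is named, barriers are counted from the reactant at its lowest located minimum and given in electronic energy, in the gas phase, at ωB97M-V/def2-TZVP//B3LYP-D3(BJ)/def2-SVP. The saddle point stands at a barrier of 31.9 kcal/mol at ωB97M-V/def2-TZVP//B3LYP-D3(BJ)/def2-SVP in the gas phase, in electronic energy, above the reactant at its lowest located minimum.

The blind forecast of 38.0 kcal/mol for the barrier in electronic energy above the reactant at its lowest located minimum at ωB97M-V/def2-TZVP//B3LYP-D3(BJ)/def2-SVP in the gas phase came out 6.1 kcal/mol too high.

What happens to that figure with the kind of energy? The first correction brings a barrier of 29.3 kcal/mol at ωB97M-V/def2-TZVP//B3LYP-D3(BJ)/def2-SVP in the gas phase, in electronic energy with zero-point energy, above the reactant at its lowest located minimum. Enthalpy comes next, with a barrier of 28.5 kcal/mol at ωB97M-V/def2-TZVP//B3LYP-D3(BJ)/def2-SVP in the gas phase, in enthalpy, above the reactant at its lowest located minimum. Free energy then gives a barrier of 30.8 kcal/mol at ωB97M-V/def2-TZVP//B3LYP-D3(BJ)/def2-SVP in the gas phase, in free energy (harmonic, 1 atm), above the reactant at its lowest located minimum. The treatment of low modes brings a barrier of 30.3 kcal/mol at ωB97M-V/def2-TZVP//B3LYP-D3(BJ)/def2-SVP in the gas phase, in free energy (low modes after Grimme, 1 atm), above the reactant at its lowest located minimum.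

The standard state of a dissolved species is the fixed reference concentration at which its free energy is quoted. On that footing the climb comes out as a barrier of 30.8 kcal/mol at ωB97M-V/def2-TZVP//B3LYP-D3(BJ)/def2-SVP in the gas phase, in free energy (harmonic, 1 M), above the reactant at its lowest located minimum. The low modes on the same footing give a barrier of 30.3 kcal/mol at ωB97M-V/def2-TZVP//B3LYP-D3(BJ)/def2-SVP in the gas phase, in free energy (low modes after Grimme, 1 M), above the reactant at its lowest located minimum.

What does the same set of structures give at other levels? Keeping the structures of the saddle point and of the minima on both sides as B3LYP-D3(BJ)/def2-SVP gave them, the barrier in electronic energy above the reactant at its lowest located minimum in the gas phase is 27.9 kcal/mol at B3LYP-D3(BJ)/def2-SVP, 31.8 kcal/mol at B3LYP-D3(BJ)/6-31G(d), 33.6 kcal/mol at M06-2X/6-31G(d), 27.5 kcal/mol at PBE0-D3(BJ)/def2-TZVP and 31.9 kcal/mol at ωB97M-V/def2-TZVP.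

Each of these can be set against the level of the geometries. For the first pair, going from B3LYP-D3(BJ)/def2-SVP to B3LYP-D3(BJ)/6-31G(d)//B3LYP-D3(BJ)/def2-SVP, in electronic energy in the gas phase, raises the barrier, counted from the reactant at its lowest located minimum, by 3.9 kcal/mol. Next, going from B3LYP-D3(BJ)/def2-SVP to M06-2X/6-31G(d)//B3LYP-D3(BJ)/def2-SVP, in electronic energy in the gas phase, raises the barrier, counted from the reactant at its lowest located minimum, by 5.7 kcal/mol. Finally, going from B3LYP-D3(BJ)/def2-SVP to PBE0-D3(BJ)/def2-TZVP//B3LYP-D3(BJ)/def2-SVP, in electronic energy in the gas phase, moves the barrier, counted from the reactant at its lowest located minimum, by 0.4 kcal/mol: the two values count as about the same.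

Where does the step lead? The step shows an 11.3 kcal/mol reaction energy at B3LYP-D3(BJ)/def2-SVP in the gas phase, in electronic energy, between the minima at the two ends of the path. The path carries a 10.8 kcal/mol reaction energy at ωB97M-V/def2-TZVP//B3LYP-D3(BJ)/def2-SVP in the gas phase, in electronic energy, between the minima at the two ends of the path. The end points have a 10.8 kcal/mol reaction energy at ωB97M-V/def2-TZVP//B3LYP-D3(BJ)/def2-SVP in the gas phase, in electronic energy, between the reactant and the product, each at its lowest located minimum.

The blind forecast of 10.0 kcal/mol for the reaction energy in electronic energy between the reactant and the product, each at its lowest located minimum at ωB97M-V/def2-TZVP//B3LYP-D3(BJ)/def2-SVP in the gas phase came out 0.8 kcal/mol too low, which counts as a hit.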